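The reactant `O=C1C[O:7][C@H:3]2C[C@@H:1]12` is a bicycle in which a three-membered carbon ring shares the bond C3-C1 with an oxygen-containing ring. C3 carries the hydrogen H3 and is bonded to the ring oxygen O7. C1 carries a hydrogen of its own and stands next to the carbonyl carbon of the ketone. The third carbon of the small ring is a methylene group that links C1 and C3. A further methylene group lies between O7 and the carbonyl carbon.

The product `O=C1C[O+:7]=[C-:3]C[CH2:1]1` has one ring of six atoms. To reach it, C3-C1 breaks, so the small ring opens and its methylene group becomes a member of the six-membered ring. In the same step C3-H3 breaks and C1-H3 forms: the hydrogen passes from C3 to the neighbouring carbon. C1 ends as a methylene carbon beside the ketone. C3 ends with two neighbours only, the methylene carbon and O7, and it is drawn with a negative formal charge. O7 is drawn with a positive formal charge, and O7-C3 rises to a double bond. At the saddle point the reacting atoms C1, H3 and C3 form a ring of three atoms.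

How high is the barrier of such a step, and how does the number move when the level of theory is changed? The convention comes first: barriers are counted from the minimum at the reactant end of the path; unless something else is named they are given in electronic energy, in the gas phase, at B3LYP-D3(BJ)/def2-SVP. The geometries of the saddle point and of the minima on both sides belong to that level, and the other levels are single points on them. For the step as optimised, the calculation gives a barrier of 63.6 kcal/mol in electronic energy above the minimum at the reactant end of the path at B3LYP-D3(BJ)/def2-SVP in the gas phase. The product end of the path lies at a 36.4 kcal/mol reaction energy in electronic energy between the minima at the two ends of the path at B3LYP-D3(BJ)/def2-SVP in the gas phase.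

What does the next level in the series give? The calculation yields a barrier of 65.4 kcal/mol in electronic energy above the minimum at the reactant end of the path at M06-2X/def2-TZVP//B3LYP-D3(BJ)/def2-SVP in the gas phase, and beside it stands a 39.4 kcal/mol reaction energy in electronic energy between the minima at the two ends of the path at M06-2X/def2-TZVP//B3LYP-D3(BJ)/def2-SVP in the gas phase. As for the shift, set against B3LYP-D3(BJ)/def2-SVP, M06-2X/def2-TZVP//B3LYP-D3(BJ)/def2-SVP raises the barrier, counted from the minimum at the reactant end of the path, by 1.8 kcal/mol, both in electronic energy in the gas phase.

The remaining level gives a barrier of 63.3 kcal/mol in electronic energy above the minimum at the reactant end of the path at ωB97M-V/def2-TZVP//B3LYP-D3(BJ)/def2-SVP in the gas phase. Its companion is a 35.8 kcal/mol reaction energy in electronic energy between the minima at the two ends of the path at ωB97M-V/def2-TZVP//B3LYP-D3(BJ)/def2-SVP in the gas phase. As for the shift here, set against B3LYP-D3(BJ)/def2-SVP, ωB97M-V/def2-TZVP//B3LYP-D3(BJ)/def2-SVP moves the barrier, counted from the minimum at the reactant end of the path, by 0.3 kcal/mol, which counts as about the same, both in electronic energy in the gas phase.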